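Two bonds have to break in `C[c:4]1[n:5][n:1](-c2ccccc2)[c:2](=O)[o:9]1>>C[C:4]#[N+:5][N-:1]c1ccccc1.O=[C:2]=[O:9]`: C4-O9 and N1-C2. No bond forms between atoms that start apart, so the step makes its new bonding from pairs of atoms that are already joined.

What does the ring look like as drawn? It has five atoms, which run C4, N5, N1, C2, O9 and back to C4. C4 bears the methyl group, N1 bears the phenyl group, and C2 bears the carbonyl oxygen. The ring carries no formal charge.

What does each ring atom hold on to? C4 starts with three neighbours, the methyl carbon, N5 and O9, and ends with the methyl carbon and N5. N1 starts with N5, the phenyl group and C2, and ends with N5 and the phenyl group. N5 has C4 and N1 as its neighbours on both sides of the arrow. O9 starts between C2 and C4 and ends bound to C2 alone.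

Which fragments do the two cuts leave? C2 departs with O9 and the carbonyl oxygen, and these three atoms make `O=C=O`, carbon dioxide. The methyl group, C4, N5, N1 and the phenyl group stay in one chain, `CC#[N+][N-]c1ccccc1`. One neutral ring thus gives two molecules.

What becomes of the bonds that survive? In carbon dioxide C2 has a double bond to each oxygen, so C2-O9 rises to a double bond. In the chain C4-N5 is drawn as a triple bond, with a formal plus charge on N5 and a formal minus charge on N1.

How high is the saddle point between the ring and these two molecules?

Energies are electronic, at B3LYP-D3(BJ)/def2-SVP; the barrier is counted from the minimum at the reactant end of the path; each number in a solvent rests on single points at the gas-phase geometries and is set against the gas phase; 0.5 kcal/mol or less counts as about the same.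

The calculation gives this ring opening a barrier of 54.3 kcal/mol in the gas phase.

In the conductor-like model acetonitrile lowers the barrier by 4.3 kcal/mol and toluene lowers it by 2.2 kcal/mol.

In SMD acetonitrile lowers the barrier by 4.1 kcal/mol and toluene lowers it by 2.0 kcal/mol.

For each solvent the two continuum models, the conductor-like one and SMD, give barriers within 0.5 kcal/mol of each other.

By charge is meant the IAO charge.

The labelled atoms are the methyl-bearing ring carbon C4, the ring nitrogen N5, the phenyl-bearing ring nitrogen N1, the carbonyl carbon C2 and the ring oxygen O9; at them C4-O9 and N1-C2 break, C2-O9 rises to a double bond and C4-N5 rises to a triple bond.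

The labelled atoms bear about as much charge, whatever its sign, at the transition state as at the reactant end of the path.

Of every 100 steps computed alike whose labelled atoms bear about as much charge, signs aside, at the transition state, acetonitrile in the conductor-like model lowers the barrier in 46, leaves it about the same in 36 and raises it in 18: this step is one of the 46 with the lower barrier; in SMD acetonitrile lowers this step's barrier.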